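I start from the drawing: `c1cc(C[C:6]#[CH:3])co1.C[S:1][OH:8]>>C[S@:1]([C:6](Cc1ccoc1)=[CH2:3])=[O:8]`. C3 is the terminal alkyne carbon and carries one hydrogen. C6 is the inner alkyne carbon. A methylene group sits next to C6, and that methylene carries a furan ring. The ring has five atoms, one of them oxygen, and none of them is labelled. On the other partner, S1 carries a methyl group and O8. O8 carries H8, the hydrogen I have to track.

On the right of the arrow, S1 carries the methyl group, O8 and C6. C3 now holds two hydrogens, the former H8 among them. The sulfur-oxygen bond stays, drawn single on the left and double on the right. C3-C6 is drawn triple on the left and double on the right.

I count the drawn changes. Two bonds form, C3-H8 and C6-S1. One bond breaks, O8-H8. As drawn, from left to right, this step is a syn addition of a sulfenic acid to an alkyne over five centres, giving the vinyl sulfoxide.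

That settles the atoms, and I commit to them. Now I need a common footing for the numbers. Unless something else is named, an energy here is an electronic energy at B3LYP-D3(BJ)/def2-SVP in the gas phase, and a barrier is counted from the complex of the two partners. Bond orders are Wiberg bond orders in the IAO basis.

I put my eye on C3-H8, C6-S1 and O8-H8. At 4% of the stretch of the path in which the bonds change the electronic energy at B3LYP-D3(BJ)/def2-SVP in the gas phase is 5.5 kcal/mol above the complex of the two partners, with C3-H8 at 1.89 Å (bond order 0.07), C6-S1 at 2.79 Å (0.07), O8-H8 at 0.99 Å (0.79).

I keep H8 in view. Where does the transition state lie? 52% of the stretch of the path in which the bonds change lies before the transition state.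

How high does it stand? The calculation gives a 14.8 kcal/mol barrier above the complex of the two partners, in electronic energy at B3LYP-D3(BJ)/def2-SVP in the gas phase. Beside it stands an 18.3 kcal/mol barrier above the complex of the two partners, in electronic energy at ωB97M-V/def2-TZVP//B3LYP-D3(BJ)/def2-SVP in the gas phase.

How far have the three bonds come there? At the transition state the three forming and breaking bonds stand, on average, at 40% of their change in bond order; under 40% counts as early and over 60% as late, so it is central; the per cent of the stretch measures something else, the place on the way.

Do O8-H8 and C3-H8 change together or one after the other? Along the path O8-H8 and C3-H8 change together. At the transition state, O8-H8 and C3-H8 are about equally far along.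

And at what point on the way has each of the three made half of its change? C3-H8 has made half of its change by 55% of the stretch of the path in which the bonds change, C6-S1 has made half of its change by 54% of that stretch, and O8-H8 has made half of its change by 55% of that stretch.

The path has a single stage.

I go back to my three labels, C3-H8, C6-S1 and O8-H8, beyond the transition state. At 99% of the stretch of the path in which the bonds change the electronic energy at B3LYP-D3(BJ)/def2-SVP in the gas phase is 11.6 kcal/mol below the complex of the two partners, with C3-H8 at 1.10 Å (bond order 0.89), C6-S1 at 1.99 Å (0.77), O8-H8 at 1.97 Å (0.05).

The path goes on beyond the point at 99% of that stretch: the energy there is still 5.7 kcal/mol above the minimum at the product end of the path. The calculation closes on a reaction energy between the minima at the two ends of the path, in electronic energy at B3LYP-D3(BJ)/def2-SVP in the gas phase that comes to -17.3 kcal/mol.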